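The groups on the reacting atoms can be read straight off the drawing, `C=C(O)[N:7](C)[O:6][CH:9]=C>>C=C(O)[N+:7](C)([O-:6])[CH:9]=C`.

A class here gathers steps in which the same bonds change; in this step a carbon-nitrogen bond forms and a carbon-oxygen bond breaks; its fellow members are steps that start from one molecule, from two public data sets, recomputed here. The sorting looks at the changing bonds and at which of them share an atom, at nothing beyond in the molecule; the members hold up to 10 non-hydrogen atoms.

What stands at N7, O6 and C9 in the reactant? N7 is an uncharged nitrogen with three neighbours: a methyl group, O6, and the inner carbon of an enol unit, a vinyl carbon that also carries a hydroxyl group. O6 has two neighbours, N7 on one side and C9 on the other. C9 is the inner carbon of a vinyl group: it bears one hydrogen and is double-bonded to a methylene end. The reactant has no ring and no formal charge.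

Which bonds change between the labelled atoms? N7-C9 forms and C9-O6 breaks in the same step. C9 is the atom these two bonds share. The vinyl group passes from O6 to N7.

What is new in the product? N7 now has four neighbours, with C9 as the new one, and bears a formal positive charge. O6 is bound to N7 alone and bears a formal negative charge.

Gas phase, electronic energies, barriers from the minimum at the reactant end of the path; the geometries come from B3LYP-D3(BJ)/def2-SVP. Between B3LYP/def2-SVP and B3LYP-D3(BJ)/def2-SVP this step's barrier moves by -1.3 kcal/mol: from 56.2 kcal/mol to 54.9 kcal/mol. The class's own record, 120 steps computed alike: a median move of -0.8 kcal/mol, eight of ten from -1.8 kcal/mol to -0.2 kcal/mol: this step lies inside that span. A median move of -0.8 kcal/mol is less than the scatter around it: the allowance counts for more than the median; what carries over to a next step computed alike is the barrier at B3LYP/def2-SVP plus the class's median, with an allowance of 1.0 kcal/mol, as an estimate of the barrier at B3LYP-D3(BJ)/def2-SVP: the sum lay that near in eight of ten or more of the steps counted. Taken as it is, this step's barrier at B3LYP/def2-SVP misses the one at B3LYP-D3(BJ)/def2-SVP by 1.3 kcal/mol; the sum with the median, 55.4 kcal/mol, is 0.5 kcal/mol off, within the allowance. This step is one of the 120 steps counted.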